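`CC(C)[C:7](C(C)C)=[C:1]=O.[CH:6]#[CH:5]`

Two isopropyl groups sit on C7 of the ketene `CC(C)[C:7](=[C:1]=O)C(C)C`, C7 is double-bonded to C1, and C1 carries the oxygen. The partner `[CH:6]#[CH:5]` bears one hydrogen on each of its carbons, C5 and C6, and nothing else. The step as drawn is `CC(C)[C:7](C(C)C)=[C:1]=O.[CH:6]#[CH:5]>>CC(C)[C:7]1(C(C)C)[C:1](=O)[CH:6]=[CH:5]1`. As drawn, from left to right, this step is a [2+2] cycloaddition of a ketene with an alkyne to a cyclobutenone. C7-C5 and C1-C6 form, C7-C1 drops to a single bond, and C5-C6 drops to a double bond. The product has a ring of four members, with both isopropyl groups on one ring carbon.

The forecaster reasoned that the ketene would react through C1 and that acetylene would be a weak nucleophile whose linear carbons must bend. It reasoned that the two isopropyl groups would do little to speed attack at C1 and that they would stand in the way where C7-C5 closes. The forecaster expected a barrier above that of the parent ketene with acetylene. The forecaster reasoned that turning a pi bond of the ketene and a pi bond of the alkyne into two sigma bonds would be strongly favourable. It thought the small ring and the quaternary carbon would offset some of that gain. The forecaster argued that a high-energy reactant like acetylene would push the step further down. The forecaster expected a clearly exothermic reaction.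

What follows is electronic energy at ωB97M-V/def2-TZVP on geometries from B3LYP-D3(BJ)/def2-SVP in the gas phase wherever nothing else is named, with each barrier counted from the separated molecules. The calculation arrives at a barrier in electronic energy above the separated molecules at ωB97M-V/def2-TZVP//B3LYP-D3(BJ)/def2-SVP in the gas phase that comes to 33.6 kcal/mol. As to that height, the blind forecast of 34.0 kcal/mol for the barrier in electronic energy above the separated molecules at ωB97M-V/def2-TZVP//B3LYP-D3(BJ)/def2-SVP in the gas phase was 0.4 kcal/mol too high, which counts as a hit.

The same saddle point can be quoted in other kinds of energy. Zero-point energy brings a barrier in electronic energy with zero-point energy above the separated molecules at ωB97M-V/def2-TZVP//B3LYP-D3(BJ)/def2-SVP in the gas phase that comes to 34.2 kcal/mol. With enthalpy the count stands at a barrier in enthalpy above the separated molecules at ωB97M-V/def2-TZVP//B3LYP-D3(BJ)/def2-SVP in the gas phase that comes to 33.2 kcal/mol. Free energy comes next, with a barrier in free energy (harmonic, 1 atm) above the separated molecules at ωB97M-V/def2-TZVP//B3LYP-D3(BJ)/def2-SVP in the gas phase that comes to 45.1 kcal/mol. Treating the low modes after Grimme gives a barrier in free energy (low modes after Grimme, 1 atm) above the separated molecules at ωB97M-V/def2-TZVP//B3LYP-D3(BJ)/def2-SVP in the gas phase that comes to 44.6 kcal/mol. The standard state of a free energy for dissolved molecules is the reference concentration at which each species is counted. Moving to that convention gives a barrier in free energy (harmonic, 1 M) above the separated molecules at ωB97M-V/def2-TZVP//B3LYP-D3(BJ)/def2-SVP in the gas phase that comes to 43.2 kcal/mol and a barrier in free energy (low modes after Grimme, 1 M) above the separated molecules at ωB97M-V/def2-TZVP//B3LYP-D3(BJ)/def2-SVP in the gas phase that comes to 42.7 kcal/mol.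

The saddle point can also be counted from a second starting point, the complex of the two partners at the reactant end of the path. From there the calculation has a barrier in electronic energy above the complex of the two partners at ωB97M-V/def2-TZVP//B3LYP-D3(BJ)/def2-SVP in the gas phase that comes to 35.4 kcal/mol. The same zero carries a barrier in enthalpy above the complex of the two partners at ωB97M-V/def2-TZVP//B3LYP-D3(BJ)/def2-SVP in the gas phase that comes to 34.0 kcal/mol. Its free-energy entry is a barrier in free energy (harmonic, 1 atm) above the complex of the two partners at ωB97M-V/def2-TZVP//B3LYP-D3(BJ)/def2-SVP in the gas phase that comes to 40.9 kcal/mol. With the Grimme treatment the entry is a barrier in free energy (low modes after Grimme, 1 atm) above the complex of the two partners at ωB97M-V/def2-TZVP//B3LYP-D3(BJ)/def2-SVP in the gas phase that comes to 38.4 kcal/mol.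

The step leads to the cyclobutenone. The separated species show a -42.2 kcal/mol reaction energy in electronic energy between the separate, relaxed molecules of the two sides at ωB97M-V/def2-TZVP//B3LYP-D3(BJ)/def2-SVP in the gas phase. The blind forecast of -39.0 kcal/mol for the reaction energy in electronic energy between the separate, relaxed molecules of the two sides at ωB97M-V/def2-TZVP//B3LYP-D3(BJ)/def2-SVP in the gas phase was 3.2 kcal/mol too high. The path itself ends with a -38.6 kcal/mol reaction energy in electronic energy between the minima at the two ends of the path at ωB97M-V/def2-TZVP//B3LYP-D3(BJ)/def2-SVP in the gas phase. The geometry calculation gives a -39.8 kcal/mol reaction energy in electronic energy between the minima at the two ends of the path at B3LYP-D3(BJ)/def2-SVP in the gas phase.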